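`CC[C:2](CC#N)([CH2:9]C)[S@:5](C)=[O:6]`

Let us begin with what sits on the reacting atoms. C2 is a quaternary carbon: it carries an ethyl group, a cyanomethyl group, the sulfur S5 and C9, which is the methylene carbon of a second ethyl group. S5 bears a methyl group and the oxygen O6, and H9 is one of the hydrogens on C9.

We write the step on the board as drawn: `CC[C:2](CC#N)([CH2:9]C)[S@:5](C)=[O:6]>>CC/[C:2](CC#N)=[CH:9]\C.C[S:5][OH:6]`.

As drawn, from left to right, this step is a sulfoxide syn elimination.

Reading across the arrow, H9-O6 forms, H9-C9 breaks and C2-S5 breaks, while C9-C2 rises to a double bond and S5-O6 drops to a single bond. The cyano group stays where it is, on the arm attached to C2.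

The saddle point and the minima on both sides are optimised at B3LYP-D3(BJ)/def2-SVP, and every other level we discuss is a single point on those geometries. How high is the barrier at that level, and what is the reaction energy? What does each other level give for these same structures, and by how much does each number differ?

The setting, unless another is named: electronic energy, B3LYP-D3(BJ)/def2-SVP, the gas phase, with a barrier measured from the reactant at its lowest located minimum.

The calculation places the step at a 22.0 kcal/mol barrier above the reactant at its lowest located minimum, in electronic energy at B3LYP-D3(BJ)/def2-SVP in the gas phase. Between its two sides, the step has a reaction energy that comes to 9.8 kcal/mol between the separate, relaxed molecules of the two sides, in electronic energy at B3LYP-D3(BJ)/def2-SVP in the gas phase.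

Now we take the other levels one at a time, starting with B3LYP/def2-SVP. Here the step faces a 19.9 kcal/mol barrier above the reactant at its lowest located minimum, in electronic energy at B3LYP/def2-SVP//B3LYP-D3(BJ)/def2-SVP in the gas phase. Its two sides come out with a reaction energy that comes to -1.6 kcal/mol between the separate, relaxed molecules of the two sides, in electronic energy at B3LYP/def2-SVP//B3LYP-D3(BJ)/def2-SVP in the gas phase. For the loss of C2-S5 and H9-C9, going from B3LYP-D3(BJ)/def2-SVP to B3LYP/def2-SVP//B3LYP-D3(BJ)/def2-SVP, in electronic energy in the gas phase, lowers the barrier, counted from the reactant at its lowest located minimum, by 2.1 kcal/mol.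

Next we keep the functional of the geometry's own level and swap the basis set. The same structures carry a 25.6 kcal/mol barrier above the reactant at its lowest located minimum, in electronic energy at B3LYP-D3(BJ)/6-31G(d)//B3LYP-D3(BJ)/def2-SVP in the gas phase. Their two sides have a reaction energy that comes to 13.0 kcal/mol between the separate, relaxed molecules of the two sides, in electronic energy at B3LYP-D3(BJ)/6-31G(d)//B3LYP-D3(BJ)/def2-SVP in the gas phase. Going from B3LYP-D3(BJ)/def2-SVP to B3LYP-D3(BJ)/6-31G(d)//B3LYP-D3(BJ)/def2-SVP, in electronic energy in the gas phase, raises the barrier, counted from the reactant at its lowest located minimum, by 3.6 kcal/mol.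

Now a new name goes on the board, with a new basis set beside it. The step stands at a 33.3 kcal/mol barrier above the reactant at its lowest located minimum, in electronic energy at M06-2X/def2-TZVP//B3LYP-D3(BJ)/def2-SVP in the gas phase. For the two sides, the calculation has a reaction energy that comes to 13.3 kcal/mol between the separate, relaxed molecules of the two sides, in electronic energy at M06-2X/def2-TZVP//B3LYP-D3(BJ)/def2-SVP in the gas phase. Going from B3LYP-D3(BJ)/def2-SVP to M06-2X/def2-TZVP//B3LYP-D3(BJ)/def2-SVP, in electronic energy in the gas phase, raises the barrier, counted from the reactant at its lowest located minimum, by 11.3 kcal/mol.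

We hold that basis set and change the name once again. The saddle point now comes with a 34.1 kcal/mol barrier above the reactant at its lowest located minimum, in electronic energy at ωB97M-V/def2-TZVP//B3LYP-D3(BJ)/def2-SVP in the gas phase. The two sides show a reaction energy that comes to 14.8 kcal/mol between the separate, relaxed molecules of the two sides, in electronic energy at ωB97M-V/def2-TZVP//B3LYP-D3(BJ)/def2-SVP in the gas phase. Going from B3LYP-D3(BJ)/def2-SVP to ωB97M-V/def2-TZVP//B3LYP-D3(BJ)/def2-SVP, in electronic energy in the gas phase, raises the barrier, counted from the reactant at its lowest located minimum, by 12.1 kcal/mol.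

One name remains, and it brings a basis set of its own. Our step has a 29.2 kcal/mol barrier above the reactant at its lowest located minimum, in electronic energy at ωB97X-D/6-311+G(d,p)//B3LYP-D3(BJ)/def2-SVP in the gas phase. Its two sides carry a reaction energy that comes to 8.1 kcal/mol between the separate, relaxed molecules of the two sides, in electronic energy at ωB97X-D/6-311+G(d,p)//B3LYP-D3(BJ)/def2-SVP in the gas phase. Going from B3LYP-D3(BJ)/def2-SVP to ωB97X-D/6-311+G(d,p)//B3LYP-D3(BJ)/def2-SVP, in electronic energy in the gas phase, raises the barrier, counted from the reactant at its lowest located minimum, by 7.2 kcal/mol.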